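The question is in which two ways the nitrile oxide `N#CC#[N+][O-]` can add across the alkene `C=C(COC)C(=O)OC`, and what barrier each way has.

As drawn, the dipole `N#C[C:5]#[N+:2][O-:3]` is a short chain: O3 sits on N2, N2 is triply bonded to C5, and C5 carries a cyano group. The formal charges stand on N2, positive, and on O3, negative. The alkene `COC[C:8](C(=O)OC)=[CH2:7]` has its double bond between C7 and C8. C7 is a bare methylene end with two hydrogens. C8 carries two groups, the methyl ester group and the methoxymethyl group.

The ends of the dipole are C5 and O3, the ends of the alkene are C7 and C8, and each end of one can meet either end of the other. On the substituted carbon at oxygen path, C5-C7 and O3-C8 form, and the product is `COC[C@:8]1(C(=O)OC)[CH2:7][C:5](C#N)=[N:2][O:3]1`. On the substituted carbon at carbon path, C5-C8 and O3-C7 form, and the product is `COC[C@@:8]1(C(=O)OC)[CH2:7][O:3][N:2]=[C:5]1C#N`. Each product is a ring of five atoms, with C5 and N2 joined by a double bond and C7 and C8 by a single bond. On the substituted carbon at carbon path, the cyano-bearing C5 ends up bonded directly to C8; on the other path, the methylene C7 stands between them.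

The forecaster reasoned that the carbon end of the dipole would prefer the open methylene C7. It argued that the cyano group should make C5 electrophilic and, mistakenly, that C7 should be the nucleophilic end of the alkene; the ester in fact makes C7 the electrophilic end. The forecaster judged that the oxygen end would tolerate the substituted C8 far better. It mistakenly expected positive character at C8 to be stabilised by the ether oxygen of the methoxymethyl group; that oxygen is separated from C8 by a saturated carbon and withdraws electrons inductively. The forecaster thought that a new bond from C5 to C8 would be costly next to the ester and the methoxymethyl group. The forecaster expected that the substituted carbon at oxygen path would have the lower barrier, and it guessed a definite size for the gap.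

Barriers are counted from the separated molecules; unless something else is named they are given in electronic energy, in the gas phase, at ωB97M-V/def2-TZVP//B3LYP-D3(BJ)/def2-SVP. On the two barriers: the blind forecast that the substituted carbon at oxygen path would have the lower barrier holds: the barrier in electronic energy above the separated molecules at ωB97M-V/def2-TZVP//B3LYP-D3(BJ)/def2-SVP in the gas phase on the substituted carbon at carbon path, 13.6 kcal/mol, is higher than that on the substituted carbon at oxygen path, 11.5 kcal/mol. The blind forecast of 3.5 kcal/mol for the gap by which the substituted carbon at oxygen path would lie below the other, both barriers taken in electronic energy above the separated molecules at ωB97M-V/def2-TZVP//B3LYP-D3(BJ)/def2-SVP in the gas phase, came out 1.4 kcal/mol too large, which counts as a hit.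

The next question is what each transition state looks like. At each transition state the reacting atoms form a ring of five atoms, and in both structures the ester carbonyl group is s-cis to the reacting C7-C8 double bond. How far have the forming bonds come there? The bond orders are of Wiberg's kind, in the IAO basis, at B3LYP-D3(BJ)/def2-SVP. Take the path that joins C5 to C7. C5-C7 stands at 28% of its change in bond order at the transition state of the substituted carbon at oxygen path, and O3-C8 stands at 17% of its change in bond order. Turn now to the path that joins C5 to C8. C5-C8 stands at 26% of its change in bond order at the transition state of the substituted carbon at carbon path, and O3-C7 stands at 27% of its change in bond order.

Setting the two paths side by side gives the verdict of the calculation. The substituted carbon at oxygen path is favoured over the substituted carbon at carbon path, of the paths computed. In numbers, the barrier in electronic energy above the separated molecules at ωB97M-V/def2-TZVP//B3LYP-D3(BJ)/def2-SVP in the gas phase of the substituted carbon at carbon path lies 2.1 kcal/mol above that of the substituted carbon at oxygen path.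

What sets the two transition states apart? Their position on the path is the opening point: the transition state is early in both paths. For the mean progress of the forming bonds, the mean share of their change in bond order that the two forming bonds have made at the transition state of the substituted carbon at oxygen path, 23%, and that at the transition state of the substituted carbon at carbon path, 27%, are about the same. The balance between the two forming bonds is the next point, and here the synchronicity at the transition state of the substituted carbon at carbon path, 0.98, is larger than that at the transition state of the substituted carbon at oxygen path, 0.76. The products come next: the reaction energy in electronic energy between the separate, relaxed molecules of the two sides at ωB97M-V/def2-TZVP//B3LYP-D3(BJ)/def2-SVP in the gas phase on the substituted carbon at carbon path, -50.0 kcal/mol, is higher than that on the substituted carbon at oxygen path, -51.9 kcal/mol. A last pair of barriers remains to be set down: the barrier in electronic energy above the separated molecules at B3LYP-D3(BJ)/def2-SVP in the gas phase on the substituted carbon at oxygen path, 8.1 kcal/mol, is lower than that on the substituted carbon at carbon path, 10.0 kcal/mol.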